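At what point of its path does the saddle point of the step `C=C[N:5]=[N+:6]=[N-:3].NC(=O)[CH:4]=[CH2:1]>>C=C[N:5]1[N:6]=[N:3][CH2:1][C@@H:4]1C(N)=O` lie, counted by the progress of its bonds, and where does that place the step among others of its class?

The bonds to be made are N5-C4 and N3-C1. Among the bonds already present, N5-N6 drops to a single bond and C4-C1 drops to a single bond. The step drawn here, read from left to right, is a 1,3-dipolar cycloaddition of an azide to an alkene.

The azide partner is `C=C[N:5]=[N+:6]=[N-:3]`, vinyl azide. Its chain of three nitrogens runs from N5 through N6 to N3. N5 is the substituted end and carries the vinyl group, N6 is the central atom with the formal positive charge, and N3 is the bare terminal atom with the formal negative charge. The carbon-carbon double bond of the vinyl group is drawn unchanged on both sides of the arrow and lies outside the reacting atoms.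

The alkene partner is `[CH2:1]=[CH:4]C(N)=O`, acrylamide. Its double bond joins C4 to C1. C1 is the unsubstituted methylene end, with two hydrogens and no other group. C4 carries one hydrogen and the primary carboxamide group, whose carbonyl carbon is bonded directly to C4. The two ends of the alkene differ as drawn, and so do the two ends of the azide.

The drawn step joins the substituted ends of the partners: N5 bonds to C4, the carbon with the carboxamide group, and N3 bonds to C1, the methylene end. No bond breaks outright as drawn, and every atom of both partners stays in the one product. N6-N3 is drawn as a double bond on both sides of the arrow.

The product `C=C[N:5]1[N:6]=[N:3][CH2:1][C@@H:4]1C(N)=O` holds a five-membered ring of three nitrogens and two carbons, running N5, N6, N3, C1, C4 and back to N5. It is drawn with no formal charges. The vinyl group stays on N5 and the carboxamide group stays on C4, so these two groups stand on adjacent ring atoms. C1 is now a ring methylene between N3 and C4, and C4 is a stereocentre, drawn with one configuration.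

At the saddle point the reacting atoms form a ring of five atoms, and the carbonyl group of the carboxamide lies s-trans to the reacting double bond C4-C1.

At B3LYP-D3(BJ)/def2-SVP in the gas phase: electronic energies, counted from the complex of the two partners; a bond's progress is the share made of its change in Wiberg bond order between the path's two ends. The step has a barrier of 16.8 kcal/mol and a reaction energy of -22.8 kcal/mol. At the saddle point N5-C4 measures 2.16 Å (bond order 0.31) and N3-C1 measures 2.11 Å (bond order 0.39). There the two forming bonds have come 35% of their way on the mean; in its class, 434 steps computed alike, the median is 35% and eight of ten lie between 26% and 39%: this step lies inside that span. Up to a reaction energy of -21.0 kcal/mol, their median, these steps make up the more downhill half, with saddle points at a median of 34%; the other half at 37%: in this class the bonds have come less far at the saddle points of the more downhill steps; this step is of the more downhill half. Three classes computed alike, in the order of their median reaction energies, each with that median and with the median of how far the bonds have come at its saddle points: a diimide reduction of an alkyne, 67 steps: -89.5 kcal/mol, 15%; this step's class, 434 steps: -21.0 kcal/mol, 35%; a 1,5-shift of an acyl group between the two oxygens of an enol ester of a 1,3-dicarbonyl compound, 73 steps: +0.3 kcal/mol, 50%. Within 9 points of the median of this step's class: there lie eight of ten or more of its steps, and so much a next step of the class has to allow for; less far the more downhill that next step is.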